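Student: How high is the barrier when these two molecules close a ring, and what does the transition state look like?

Tutor: Let us start where a forecaster who saw only the drawn structures started. The forecaster thought of the step as a dipole adding across a double bond. It reasoned that the methylene end of the dipole carries no substituent and would reach out readily, mistaking it for the nucleophilic end, which in a nitrone like this one is the oxygen. The forecaster argued that the nitro group would make the unsubstituted end of the alkene the electrophilic one. The forecaster expected the carbon-carbon contact to be the closer of the two at the saddle point, and it expected the carbon-oxygen contact to stay the longer one. The forecaster judged both molecules to be highly activated, so it expected a low barrier above their complex. With such a barrier the new bonds should still be long, and the transition state should lie early on the way to the ring.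

Now the names, read from the structures: partner A is `C=CC[N+:9](=[CH2:8])[O-:4]`, which bears O4, C8 and N9, and partner B is `[CH2:7]=[CH:6][N+](=O)[O-]`, which bears C6 and C7. The whole step is `C=CC[N+:9](=[CH2:8])[O-:4].O=[N+]([O-])[CH:6]=[CH2:7]>>C=CC[N:9]1[CH2:8][CH2:7][C@@H:6]([N+](=O)[O-])[O:4]1`. C8-C7 forms and O4-C6 forms, so the product `C=CC[N:9]1[CH2:8][CH2:7][C@@H:6]([N+](=O)[O-])[O:4]1` holds a ring of five atoms. The nitro group stays on C6 and the allyl group stays on N9. At the saddle point the reacting atoms form a ring of five atoms, and the approach is endo.

Geometry comes before energy. The optimised saddle point has C8-C7 measuring 2.05 Å at the transition state. On this carbon-carbon distance, the forecast of 2.18 Å for C8-C7 came out 0.13 Å too long, which counts as a hit. The other contact of the same structure shows O4-C6 measuring 2.22 Å. The forecast of 2.50 Å for O4-C6 came out 0.28 Å too long. For scale, the finished ring has C8-C7 measuring 1.54 Å at the product end of the path and O4-C6 measuring 1.38 Å.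

How far have the bonds come by then? A word on the measure: the charges are IAO charges and the bond orders are of Wiberg's kind, in the IAO basis, at B3LYP-D3(BJ)/def2-SVP. In the calculation, C8-C7 stands at 46% of its change in bond order at the transition state, and O4-C6 stands at 25% of its change in bond order. Over both, on average the two forming bonds stand at 35% of their change in bond order. As to where the saddle point lies on the path, the blind forecast that the transition state would be early holds: this is an early transition state.

What about charge passing between the molecules? The analysis finds that partner A has given up 0.13 e of charge at the transition state, and partner B has taken up 0.13 e of charge at the transition state.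

That leaves your question about the height. The convention is this: unless something else is named, an energy here is an electronic energy at ωB97M-V/def2-TZVP on geometries from B3LYP-D3(BJ)/def2-SVP in the gas phase, and a barrier is counted from the complex of the two partners. The ring closure ends with a reaction energy of -32.9 kcal/mol in electronic energy between the minima at the two ends of the path at ωB97M-V/def2-TZVP//B3LYP-D3(BJ)/def2-SVP in the gas phase. The climb to the saddle point comes out as a barrier of 12.9 kcal/mol in electronic energy above the complex of the two partners at ωB97M-V/def2-TZVP//B3LYP-D3(BJ)/def2-SVP in the gas phase. Concerning that height, the blind forecast of 10.0 kcal/mol for the barrier in electronic energy above the complex of the two partners at ωB97M-V/def2-TZVP//B3LYP-D3(BJ)/def2-SVP in the gas phase came out 2.9 kcal/mol too low.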